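The bonds to be made in `COC(=O)[CH:9]=[N+:7]=[N-:8].CN(C)[CH:6]=[CH2:5]>>COC(=O)[C@H:9]1[N:7]=[N:8][CH2:5][C@H:6]1N(C)C` are C9-C6 and N8-C5. The step drawn here, read from left to right, is a 1,3-dipolar cycloaddition of a diazo compound to an alkene. On the left stands methyl diazoacetate, `COC(=O)[CH:9]=[N+:7]=[N-:8]`: C9 carries one hydrogen and the methyl ester group and is double-bonded to N7, which bears the formal positive charge, while the terminal N8 bears the formal negative charge. Its partner, `[CH2:5]=[CH:6]N(C)C`, is an alkene of two carbons: C6 carries one hydrogen and a dimethylamino group, and C5 is a methylene end. On the right stands one neutral molecule, `COC(=O)[C@H:9]1[N:7]=[N:8][CH2:5][C@H:6]1N(C)C`, with a ring of five atoms in the sequence C9, N7, N8, C5, C6. C9-N7 drops to a single bond. C6-C5 drops to a single bond. The drawing shows no pair of atoms parted entirely. N7 and N8 carry no formal charge in the ring, and a double bond joins them. The ester group stands on C9 and the dimethylamino group on C6, and both ring carbons are drawn with a defined configuration. C5 is a ring methylene group between N8 and C6. Each reaction energy is taken between the separate, relaxed molecules of the two sides; the comparison is of electronic energies in the gas phase; the geometries come from B3LYP-D3(BJ)/def2-SVP and stay the same at both levels. For this step the calculation gives a reaction energy of -19.3 kcal/mol at B3LYP-D3(BJ)/def2-SVP and of -25.6 kcal/mol at ωB97M-V/def2-TZVP: the reaction energy shifts by -6.3 kcal/mol. Among the 719 steps counted for this class, the shift has a median of -5.9 kcal/mol, eight of ten from -7.4 kcal/mol to -4.4 kcal/mol; this step is among those counted and lies inside that span. For a further step of this class, take 5.9 kcal/mol off the value at B3LYP-D3(BJ)/def2-SVP, and the result estimates that step's reaction energy at ωB97M-V/def2-TZVP, usually to within 1.5 kcal/mol, that span's farthest reach from its median; the margin is on the shift between the two levels alone, not on how accurate either level is. On this step: -19.3 kcal/mol less 5.9 kcal/mol gives -25.2 kcal/mol, where ωB97M-V/def2-TZVP gives -25.6 kcal/mol, 0.4 kcal/mol away, inside the margin.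

How often such an estimate holds was counted on some computed cases of the class; for further cases it may hold less often.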